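Start with what sits at the reacting atoms in `O=[C:9]=[C:6](Oc1ccccc1)/[CH:3]=[CH:4]\[CH:5]=[CH2:8]>>O=[C:9]1[CH2:8][CH:5]=[CH:4][CH:3]=[C:6]1Oc1ccccc1`. C6 carries a phenoxy group through its oxygen, and C6 is doubly bonded to C9, the ketene carbon, which holds the carbonyl oxygen. As drawn, from left to right, this step is a six-electron ring closure of a dienylketene to a cyclohexa-2,4-dienone.

What do you find at the other end of the chain? C8 is a methylene end with two hydrogens, double-bonded to C5. Between C6 and C5 stand C3 and C4, each bearing one hydrogen and joined by a double bond, and as drawn C6 and C5 stand cis across it. So the open chain runs C9, C6, C3, C4, C5, C8: six carbons, with C9 and C8 at its two ends.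

Which bond is new? C9-C8 forms, between those two ends, and it is the one bond that forms as drawn. Does any bond break outright? None does: every other change is a change of order. Take the three carbon-carbon double bonds of the chain. C9-C6 drops to a single bond, C3-C4 drops to a single bond, and C5-C8 drops to a single bond. And the two single bonds that lie between them? C6-C3 rises to a double bond, and C4-C5 rises to a double bond.

What is new in `O=[C:9]1[CH2:8][CH:5]=[CH:4][CH:3]=[C:6]1Oc1ccccc1`? It has a six-membered carbon ring, closed through C9-C8. In that ring C9 is a ketone carbon that holds its oxygen, C8 is a methylene carbon with its two hydrogens, C6 is a doubly bonded carbon that holds the phenoxy group, and C3, C4 and C5 each hold their one hydrogen.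

Counted from the reactant at its lowest located minimum; in this class one molecule passes through the saddle point; all at B3LYP-D3(BJ)/def2-SVP, geometries and harmonic frequencies too, as an ideal gas at 298.15 K and 1 atm. Added here are the changes in zero-point energy and thermal enthalpy and the entropy term, which is minus the temperature times the change in entropy. A correction of +1.5 kcal/mol leads from 5.9 kcal/mol in electronic energy to 7.4 kcal/mol in free energy. One molecule keeps its translation and nearly all its rotation: the entropy term alone comes to +2.4 kcal/mol. 66 reactions counted for the class: a median correction of +1.3 kcal/mol, four in five between +0.7 kcal/mol and +2.1 kcal/mol; here it lies inside that range. A margin of 0.8 kcal/mol around the electronic barrier plus 1.3 kcal/mol took in at least four in five of these reactions: keep it for a further reaction. This reaction's own sum, 7.2 kcal/mol, misses the computed 7.4 kcal/mol by 0.2 kcal/mol: inside the margin.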